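`OC[c:2]1[n:3][n:8][cH:7][n:10][n:4]1.C[C:1]#[CH:6]>>C[C:1]1=[CH:6][C@H:7]2[N:8]=[N:3][C@:2]1(CO)[N:4]=[N:10]2`

`OC[c:2]1[n:3][n:8][cH:7][n:10][n:4]1.[CH:1]#[CH:6]>>OC[C@:2]12[N:3]=[N:8][C@H:7]([N:10]=[N:4]1)[CH:6]=[CH:1]2`

The two reactions drawn here belong to one class: read from left to right, each is a Diels-Alder reaction of an azine with an alkyne.

One change separates the two structures: C1 of the alkyne carries a methyl group in the methyl member and a hydrogen in the hydrogen member. The varied group therefore sits directly on a reacting atom, one that gains a bond. C6, the other alkyne carbon, carries a hydrogen in both. The alkyne is propyne in the methyl member and acetylene in the hydrogen member. Both members share the same azine, a tetrazine: a six-membered ring of four nitrogens and two carbons, running C2, N3, N8, C7, N10, N4. C2 bears a hydroxymethyl group and C7 a hydrogen.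

Two bonds form in both reactions: C2-C1 and C7-C6. None is drawn as breaking. In the old ring, N3-N8 rises to a double bond and N4-N10 rises to a double bond, while C2-N3, C2-N4, N8-C7 and N10-C7 each drop to a single bond. C1-C6 goes from triple to double. Each product is a bicycle with C2 and C7 as bridgeheads, joined by three two-atom bridges: N3-N8, N4-N10 and C1-C6. All four nitrogens remain in it. In the methyl member's product, the methyl group stands on C1, directly beside the bridgehead C2 with its hydroxymethyl group.

The barriers are given at B3LYP-D3(BJ)/def2-SVP, in the gas phase, all of them; the zero of both barriers is the separated molecules; a gap is called only where it is larger than 1.0 kcal/mol; the geometries come from B3LYP-D3(BJ)/def2-SVP for both kinds of energy, the harmonic frequencies from the same level; 298.15 K and 1 atm, ideal gas, are the conditions of the free energies; the free energy, unlike the electronic energy, counts that two separate molecules give up free motion to reach one saddle point.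

In electronic energy, the methyl member has a barrier of 10.9 kcal/mol and the hydrogen member one of 10.7 kcal/mol; with 0.2 kcal/mol between the two, the barriers are too close to call.

The barriers in free energy are 25.6 kcal/mol for the methyl member and 23.5 kcal/mol for the hydrogen member; the gap is 2.1 kcal/mol, and the lower barrier is the hydrogen member's.

The methyl member's barrier moves by +14.7 kcal/mol from electronic energy to free energy, the hydrogen member's by +12.8 kcal/mol; with its sign, as the hydrogen member's barrier less the methyl member's, the gap reads -0.2 kcal/mol and then -2.1 kcal/mol: a move of 1.9 kcal/mol.

Taking the counted pairs of the class together, 50 pairs of 50 reactions, the median size of a barrier's move is 13.6 kcal/mol, that of a gap's move 1.3 kcal/mol; 1.7 kcal/mol or less is the move of eight gaps in ten; of the 22 pairs whose gap is called in electronic energy, the order in free energy is the same in 13, the reverse in none and too close to call in 9; this pair is one of those counted.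

Turning to a further pair of the class, the gap in electronic energy carries over to free energy as it is, within 1.7 kcal/mol in eight cases of ten; a single barrier is another matter: its median move, 13.6 kcal/mol, is at least twice the gap's, 1.3 kcal/mol; these numbers leave aside how near the harmonic treatment comes to the truth.

Here the gap moves by 1.9 kcal/mol, which is beyond the allowance of 1.7 kcal/mol; in electronic energy the two are too close to call; in free energy the hydrogen member has the lower barrier.

How often such an estimate holds was counted on some computed cases of the class; for further cases it may hold less often.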